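Where on the path from two molecules to one does the saddle point of this step lie, and how high does it stand? The step is drawn as `C1CC[CH:8]=[N+:1]([O-:3])C1.C/[CH:4]=[N:5]/C>>C[C@H:4]1[O:3][N:1]2CCCC[C@@H:8]2[N:5]1C`. The step drawn here, read from left to right, is a 1,3-dipolar cycloaddition of a nitrone to an imine. Partner A is `[O-:3][N+:1]1=[CH:8]CCCC1`, which bears N1, O3 and C8, and partner B is `C/[CH:4]=[N:5]/C`, which bears C4 and N5.

Partner A is a six-membered ring. Its C8 carries one hydrogen and a double bond to N1, while O3 hangs on N1 and holds the formal negative charge against the formal positive charge on N1. In partner B, C4 bears a methyl group and a hydrogen, and N5 bears a methyl group. The drawing fixes the bookkeeping: two bonds form, C8-N5 and O3-C4, and a new ring runs through C4, O3, N1, C8 and N5. C8-N1 drops to a single bond, and N5-C4 drops to a single bond as well.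

The structure treated here is the exo transition state, with the methyl group on C4 pointing away from N1. How close do the reacting atoms stand there? The optimised structure has lengths of 1.98 Å for C8-N5 and 2.01 Å for O3-C4 at the transition state. The path ends with a C8-N5 distance of 1.47 Å at the product end of the path and an O3-C4 distance of 1.44 Å.

How far has each bond come? Progress needs a scale: bond orders are Wiberg bond orders in the IAO basis and charges are IAO charges, at B3LYP-D3(BJ)/def2-SVP. On that scale, C8-N5 has made 45% of its change in bond order at the transition state, and O3-C4 has made 41% of its change in bond order. The two drawn double bonds stand at this point with a C8-N1 bond order of 1.33 and an N5-C4 bond order of 1.48. The structure also has a synchronicity of 0.95 at the transition state. Where does that place it between the two ends, and how many stages does the path have? The transition state is central, and along the path the bonds change in one stage.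

Now the height of the saddle point. Unless the sentence names something else, read every energy as enthalpy at ωB97M-V/def2-TZVP on geometries from B3LYP-D3(BJ)/def2-SVP in the gas phase and every barrier as measured from the complex of the two partners. The calculation gives a barrier of 15.1 kcal/mol at ωB97M-V/def2-TZVP//B3LYP-D3(BJ)/def2-SVP in the gas phase, in enthalpy, above the complex of the two partners.

What does it cost to bend each partner into shape? The electronic distortion energy of partner B at B3LYP-D3(BJ)/def2-SVP in the gas phase, 9.6 kcal/mol, is smaller than that of partner A, 16.4 kcal/mol. How does that cost stand against the attraction between the partners? The 16.4 kcal/mol of electronic energy to distort partner A, the 9.6 kcal/mol of electronic energy to distort partner B and the electronic interaction energy of -21.6 kcal/mol between them add up to the barrier of 4.4 kcal/mol in electronic energy above the separated molecules at B3LYP-D3(BJ)/def2-SVP in the gas phase.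

Which partner gives electrons? Two orbital gaps bear on the question: the gap from the HOMO of partner A to the LUMO of partner B at B3LYP-D3(BJ)/def2-SVP, 5.7 eV, is smaller than the gap from the HOMO of partner B to the LUMO of partner A at B3LYP-D3(BJ)/def2-SVP, 6.3 eV. The saddle point itself shows a net charge of 0.01 e on partner A at the transition state and a net charge of -0.01 e on partner B at the transition state.

Where, finally, does the step end? Past the saddle point, the calculation arrives at a -16.3 kcal/mol reaction energy at ωB97M-V/def2-TZVP//B3LYP-D3(BJ)/def2-SVP in the gas phase, in enthalpy, between the minima at the two ends of the path.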